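`C[N+:6](=[CH2:1])[C-:2](C#N)[C:4](CC#N)=[O:9]`

When the oxygen O9 swings onto the methylene carbon C1, how close does it get at the saddle point, and what does the trip cost?

The reaction as drawn is `C[N+:6](=[CH2:1])[C-:2](C#N)[C:4](CC#N)=[O:9]>>C[N:6]1[CH2:1][O:9][C:4](CC#N)=[C:2]1C#N`. The step drawn here, read from left to right, is a ring closure of an acyl azomethine ylide to a 4-oxazoline.

What sits on the reacting atoms? N6 carries a methyl group and a formal positive charge, and it is double-bonded to C1, a methylene end. C2 carries a formal negative charge and a cyano group. It is joined to N6 and to C4. C4 is the carbonyl carbon, bearing O9 and a cyanomethyl group.

Which bonds have to change? The chain runs from C1 through N6, C2 and C4 to O9, so a ring closes once C1-O9 forms. The product holds a five-membered ring. In the drawing, N6-C1 drops to a single bond, C4-O9 drops to a single bond, and C2-C4 rises to a double bond.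

How close are the two ends of the new bond at the saddle point? The optimised structure has a C1-O9 distance of 1.99 Å at the transition state, set beside a C1-O9 distance of 1.46 Å at the product end of the path.

How far has that bond come? By bond order is meant the Wiberg bond order in the IAO basis, by charge the IAO charge, at B3LYP-D3(BJ)/def2-SVP. The calculation finds a C1-O9 bond order of 0.40 at the transition state, and C1-O9 stands at 37% of its change in bond order.

What of the bonds that rearrange around the closing ring? This geometry has a C2-C4 bond order of 1.38, an N6-C1 bond order of 1.43 and a C4-O9 bond order of 1.43.

What happens to the charges at the two ends of the new bond? The computed starting values are C1 with a charge of -0.17 e at the reactant end of the path and O9 with a charge of -0.46 e. Beside these stand C1 with a charge of -0.01 e at the transition state and O9 with a charge of -0.43 e.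

Where does this place the saddle point between reactant and product? The saddle point is early, and the path runs in one stage.

How high is the climb, and where does the step end? Energies are given in electronic energy at ωB97M-V/def2-TZVP//B3LYP-D3(BJ)/def2-SVP in the gas phase, unless something else is named, and a barrier is counted from the minimum at the reactant end of the path. The step faces a barrier in electronic energy above the minimum at the reactant end of the path at ωB97M-V/def2-TZVP//B3LYP-D3(BJ)/def2-SVP in the gas phase that comes to 8.6 kcal/mol. It ends with a -6.5 kcal/mol reaction energy in electronic energy between the minima at the two ends of the path at ωB97M-V/def2-TZVP//B3LYP-D3(BJ)/def2-SVP in the gas phase.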